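`C[N+:5](C)([O-:3])[C:9]1(C2OCCO2)CC[CH2:7]1>>C[N:5](C)[OH:3].C1COC([C:9]2=[CH:7]CC2)O1`

`C[C:9]1([N+:5](C)(C)[O-:3])CC[CH2:7]1>>C[C:9]1=[CH:7]CC1.C[N:5](C)[OH:3]`

Each of the two reactions drawn here, read from left to right, is a Cope elimination.

Common to the 1,3-dioxolan-2-yl member and the methyl member is the reacting core: each reactant is an amine oxide built on a four-membered carbon ring. Its nitrogen, N5, bears a formal positive charge and carries two methyl groups and the formally negative oxygen O3. N5 is attached to the ring carbon C9, which has no hydrogen. The neighbouring ring carbon C7 bears H7, the hydrogen that moves to O3. In both reactions H7-O3 forms, H7-C7 and C9-N5 break, and C7-C9 rises to a double bond. The one group that is changed is the remaining substituent on C9. In the 1,3-dioxolan-2-yl member it is a five-membered ring with two oxygens, attached through the carbon between them; in the methyl member it is a methyl group. This group sits directly on C9, an atom that loses its bond to N5, and it stays attached there throughout. Both reactions give dimethylhydroxylamine, with the former H7 now on O3, and a cyclobutene whose double-bonded C9 carries the changed group.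

The level B3LYP-D3(BJ)/def2-SVP and the gas phase apply to every barrier here; a gap is called only where it is larger than 1.0 kcal/mol; both kinds of energy rest on the geometries computed at B3LYP-D3(BJ)/def2-SVP, and the harmonic frequencies are computed there too; both members' barriers are counted from the reactant at its lowest located minimum; 298.15 K and 1 atm, ideal gas, are the conditions of the free energies.

The 1,3-dioxolan-2-yl member's barrier stands at 21.7 kcal/mol and the methyl member's at 23.5 kcal/mol in electronic energy: the 1,3-dioxolan-2-yl member has the lower barrier, by 1.8 kcal/mol.

The barriers in free energy are 17.1 kcal/mol for the 1,3-dioxolan-2-yl member and 18.3 kcal/mol for the methyl member: the two lie 1.2 kcal/mol apart, and the 1,3-dioxolan-2-yl member has the lower barrier.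

The 1,3-dioxolan-2-yl member's barrier moves by -4.6 kcal/mol from electronic energy to free energy, the methyl member's by -5.2 kcal/mol; the methyl member's barrier less the 1,3-dioxolan-2-yl member's makes a gap of +1.8 kcal/mol before the change and of +1.2 kcal/mol after, a move of 0.6 kcal/mol.

Over 65 counted pairs, made of 82 reactions of this class, barriers move by 4.5 kcal/mol in the median, gaps by 0.9 kcal/mol, each taken without its sign; in eight of ten pairs the gap moves by 1.5 kcal/mol at most; taken over the 57 pairs whose gap is called in electronic energy: the same order in free energy in 46, the other order in none, too close to call in 11; the class's count takes in this pair too.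

For a further pair of this class, carry the gap over from electronic energy to free energy unchanged and allow 1.5 kcal/mol, which covers eight cases of ten; the barriers themselves move at least twice as far: 4.5 kcal/mol in the median against 0.9 kcal/mol; how true the harmonic treatment is lies outside these numbers.

With 0.6 kcal/mol, the move of this pair's gap lies within the allowance of 1.5 kcal/mol; the 1,3-dioxolan-2-yl member has the lower barrier in electronic energy and in free energy alike: the order holds.

How often such an estimate holds was counted on some computed cases of the class; for further cases it may hold less often.

The electronic barriers are better taken from ωB97M-V/def2-TZVP, which on the same geometries gives 30.9 kcal/mol for the 1,3-dioxolan-2-yl member and 33.6 kcal/mol for the methyl member.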